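In `Fc1cc(F)cc([C:3]2=[CH:2][CH2:5][C:8](=[O:9])[CH2:4]2)c1>>[O+:9]#[C-:8].Fc1cc(F)cc([C:3]([CH:2]=[CH2:5])=[CH2:4])c1`, the reacting atoms carry three kinds of neighbour as drawn: a phenyl ring sits on C3, with a fluorine on each of its two meta carbons; the oxygen O9 sits on C8 as a carbonyl group; and hydrogens fill the remaining valences, one on C2 and two each on C4 and C5. The step drawn here, read from left to right, is a cheletropic loss of carbon monoxide from a cyclic ketone to a diene.

What is the starting molecule? `[O:9]=[C:8]1[CH2:5][CH:2]=[C:3](c2cc(F)cc(F)c2)[CH2:4]1` is a five-membered ring of C3, C2, C5, C8 and C4. It is a ketone with C8 as the carbonyl carbon, and its ring double bond joins C2 and C3. The two methylene carbons C4 and C5 flank C8. C4 links C8 to the aryl-bearing C3, and C5 links C8 to C2.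

Which ring bonds are lost? Two bonds break, C5-C8 and C4-C8, and these are the two ring bonds at the carbonyl carbon. C8 then departs with O9 as its one remaining partner. Between the heavy atoms no new connection forms; each other change is one of bond order.

What becomes of those other bonds? C2-C3, the double bond of the ring, drops to a single bond. C5-C2 rises to a double bond, and C3-C4 rises to a double bond. C8-O9 goes from a double bond to the triple bond of carbon monoxide, `[C-]#[O+]`.

What does the organic fragment look like? `[CH2:5]=[CH:2][C:3](=[CH2:4])c1cc(F)cc(F)c1` is open-chained, with methylene ends at C4 and C5 and the aryl ring on C3.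

Gas phase, electronic energies, barriers from the reactant at its lowest located minimum; the geometries come from B3LYP-D3(BJ)/def2-SVP. The barrier of this step: 54.4 kcal/mol at B3LYP-D3(BJ)/def2-SVP; 50.5 kcal/mol at B3LYP-D3(BJ)/def2-TZVP; the move, -3.9 kcal/mol. Of its class 378 steps are computed alike: for them that move has a median of -3.5 kcal/mol, and eight of ten lie between -4.0 kcal/mol and -2.7 kcal/mol: this step lies inside that span. Add the class's median to a barrier at B3LYP-D3(BJ)/def2-SVP: in eight of ten or more of these steps the sum lay within 0.8 kcal/mol of the barrier at B3LYP-D3(BJ)/def2-TZVP; on a next step of the class allow for as much. For this step the sum is 50.9 kcal/mol and the barrier at B3LYP-D3(BJ)/def2-TZVP 50.5 kcal/mol: 0.4 kcal/mol apart, within the allowance.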